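`CC[C@@:8]1(c2ccc(Cl)cc2)[CH2:1][C:7](=O)[O:2]1>>CC[C:8](c1ccc(Cl)cc1)=[CH2:1].O=[C:7]=[O:2]`

`CC[C@@:8]1(C2CC2)[CH2:1][C:7](=O)[O:2]1>>CC[C:8](C1CC1)=[CH2:1].O=[C:7]=[O:2]`

Taken from left to right as drawn, the one reaction is a loss of carbon dioxide from a beta-lactone ([2+2] cycloreversion to an alkene) and so is the other.

One group differs between the two drawings: the group on C8, a 4-chlorophenyl ring in the 4-chlorophenyl member and a cyclopropyl ring in the cyclopropyl member. On the left-hand side of each reaction stands a single molecule, a beta-lactone whose four-membered ring runs C8, C1, C7, O2. On the right-hand side stand two molecules, an alkene and carbon dioxide.

The bond changes are shared by both members. C1-C7 breaks and C8-O2 breaks, and with those two bonds gone the ring is gone: C1 and C8 belong to the alkene, C7 and O2 to carbon dioxide. C1-C8 rises to a double bond, the alkene's. O2-C7 rises to a double bond, the second double bond to oxygen on C7.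

The changed group sits directly on C8, an atom whose bonds change, on both sides of the reaction. On the left C8 is a ring carbon bonded to O2; on the right it is an alkene carbon, and the group stays on it as part of the alkene. In the 4-chlorophenyl member the chlorine stands at the ring position opposite the bond to C8.

Which member has the lower, that is the more negative, reaction energy is said only for differences above 1.0 kcal/mol; one definition serves both members: right-hand side less left-hand side, taken between the separate, relaxed molecules of the two sides; only the medium changes; the reaction energies stay electronic and at B3LYP-D3(BJ)/def2-SVP; in the solvent model no structure is relaxed again: reactants and products stand as optimised in the gas phase.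

The reaction energies in the gas phase are -7.5 kcal/mol (the 4-chlorophenyl member) and -4.7 kcal/mol (the cyclopropyl member): a difference of 2.8 kcal/mol, and the 4-chlorophenyl member lies lower.

The 4-chlorophenyl member's reaction energy in a conductor-like polarizable continuum model of acetonitrile amounts to -4.9 kcal/mol, the cyclopropyl member's to -2.0 kcal/mol: a difference of 2.9 kcal/mol, and the 4-chlorophenyl member lies lower.

The cyclopropyl member's reaction energy less the 4-chlorophenyl member's equals the energy of an exchange on paper, in which the cyclopropyl member's reaction runs forwards and the 4-chlorophenyl member's backwards.

As the medium changes, the 4-chlorophenyl member's reaction energy shifts by +2.6 kcal/mol, the cyclopropyl member's by +2.7 kcal/mol; the difference reads +2.8 kcal/mol in the gas phase and +2.9 kcal/mol in the conductor-like model of acetonitrile and so changes by 0.1 kcal/mol.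

From 106 reactions of this class 196 pairs were formed and counted: one reaction energy shifts by 2.7 kcal/mol and a pair's difference by 0.6 kcal/mol (median sizes); in eight pairs out of ten the difference changes by 1.0 kcal/mol at most; a lower member can be named in the gas phase in 140 pairs: in the conductor-like model of acetonitrile the same member is lower in 120, the other in none, and the call is too close in 20; this pair was itself counted.

If a further pair from the class is to be judged, carry the difference in the gas phase over unchanged; eight times out of ten the difference in the conductor-like model of acetonitrile lies within 1.0 kcal/mol of that; of the 140 ranked pairs the ranking survives in 120; one reaction energy alone shifts by 2.7 kcal/mol in the median, at least double the 0.6 kcal/mol of a difference; whether the continuum model is right in itself, these counts do not say.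

Carried over unchanged, this pair's difference would be off by 0.1 kcal/mol, within the 1.0 kcal/mol allowed; and the 4-chlorophenyl member keeps the lower reaction energy from the gas phase to the conductor-like model of acetonitrile.

How often such an estimate holds was counted on some computed cases of the class; for further cases it may hold less often.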